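Student: Which bonds have to be made and broken in `[BH3-:4][NH3+:1].C[C:7](c1cccc(C(F)(F)F)c1)=[O:3]>>[BH2:4][NH2:1].C[C@@H:7](c1cccc(C(F)(F)F)c1)[OH:3]`, and what sits at the reacting atoms?

Tutor: H1-O3 and H4-C7 have to form, and H1-N1 and B4-H4 have to break. The step drawn here, read from left to right, is a transfer of two hydrogens from an amine borane to a carbonyl group. Take the amine borane `[BH3-:4][NH3+:1]` on the left. It has two heavy atoms, N1 and B4, joined by one bond, with three hydrogens on each of them. Its formal charges are drawn as plus on N1 and minus on B4. Of the three hydrogens on N1, H1 is the one that has to leave, and of the three on B4, H4 is the one that has to leave. The other two hydrogens on each atom stay where they are as drawn.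

Its partner `C[C:7](=[O:3])c1cccc(C(F)(F)F)c1` is a ketone. C7 carries O3 through a double bond, a methyl group and a benzene ring, and it bears no hydrogen. O3 is bonded to C7 alone. The ring has six members and holds a trifluoromethyl group in the meta position relative to C7. The methyl group and the ring stay untouched as drawn. The two atoms of the carbonyl group each take up one hydrogen: H1 passes from N1 to O3, and H4 passes from B4 to C7. The C7-O3 bond drops to a single bond.

What is new in `C[C@H:7]([OH:3])c1cccc(C(F)(F)F)c1` is the pair of bonds H4-C7 and H1-O3: C7 now bears four different groups, namely the former H4, the hydroxyl oxygen O3, the methyl group and the ring, and it is drawn with one definite configuration. In `[BH2:4][NH2:1]`, N1 and B4 each bear two hydrogens, and the formal charges are gone.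

Electronic energies in the gas phase, barriers from the separated molecules; both levels on geometries from B3LYP-D3(BJ)/def2-SVP. From B3LYP-D3(BJ)/def2-SVP to B3LYP-D3(BJ)/def2-TZVP this step's barrier goes from 2.5 kcal/mol to 5.7 kcal/mol: by +3.2 kcal/mol. That move has a median of +3.5 kcal/mol in its class (34 steps computed alike) and runs from +3.1 kcal/mol to +4.0 kcal/mol in eight of ten: this step lies inside that span. A next step of this class computed alike: its barrier at B3LYP-D3(BJ)/def2-SVP plus the class's median, give or take 0.5 kcal/mol, is what to expect at B3LYP-D3(BJ)/def2-TZVP: it held in eight of ten or more of these steps. On this step itself 2.5 kcal/mol with the median added gives 6.0 kcal/mol, 0.3 kcal/mol from the 5.7 kcal/mol at B3LYP-D3(BJ)/def2-TZVP: within that allowance.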